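Which bonds have to be made and broken in `c1ccc([C:3]#[N+:1][N-:6][CH:9]=[O:8])cc1>>c1ccc(-[c:3]2[o:8][cH:9][n:6][n:1]2)cc1`? As drawn, from left to right, this step is a ring closure of an N-acyl nitrile imine to a 1,3,4-oxadiazole. What stands on the left? You have an open chain: a phenyl ring on C3, a triple bond from C3 to N1, then N1 bonded to N6, and N6 bonded to the formyl carbon C9, which carries one hydrogen and a double bond to O8. N1 carries a formal plus charge and N6 a formal minus charge. What stands on the right? You have a five-membered ring of C3, O8, C9, N6 and N1, with the phenyl ring on C3 and a hydrogen on C9, and neither formal charge remains. Which atoms meet? At one end of the chain is C3, a carbon that bears the phenyl ring and no hydrogen; at the other end is O8, the oxygen of the formyl group. C3-O8 is the one new bond, and no bond is lost outright. The bonds next to it change as drawn: C3-N1 drops to a double bond, C9-O8 drops to a single bond, and N6-C9 rises to a double bond. The energies are electronic, in the gas phase; the geometries come from B3LYP-D3(BJ)/def2-SVP and stay the same at both levels; each reaction energy is taken between the reactant and the product, each at its lowest located minimum. The reaction energy of this step is -31.6 kcal/mol at B3LYP-D3(BJ)/def2-SVP, -40.7 kcal/mol at ωB97M-V/def2-TZVP; that is a shift of -9.1 kcal/mol. Among the 134 steps counted for this class, the shift has its median at -8.9 kcal/mol; -9.7 kcal/mol to -8.1 kcal/mol holds eight of ten; this step, one of those counted, lies inside that span. With a further step of this class in hand, the estimate of the reaction energy at ωB97M-V/def2-TZVP is the value at B3LYP-D3(BJ)/def2-SVP less 8.9 kcal/mol, usually to within 0.8 kcal/mol, that span's farthest reach from its median; the margin is on the shift between the two levels alone, not on how accurate either level is. For this step the rule yields -31.6 kcal/mol less 8.9 kcal/mol, that is -40.5 kcal/mol, against -40.7 kcal/mol at ωB97M-V/def2-TZVP; the difference, 0.2 kcal/mol, is inside the margin.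

How often such an estimate holds was counted on some computed cases of the class; for further cases it may hold less often.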